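Groups on the chain, from the drawn step `c1cncc([C:8](/[CH:5]=[CH:6]\[CH:4]=[CH2:2])=[CH2:3])c1>>c1cncc([C:8]2=[CH:5][CH:6]=[CH:4][CH2:2][CH2:3]2)c1`: a pyridine ring sits on C8, attached at a ring carbon with one further ring carbon between it and the ring nitrogen. C8 bears no hydrogen. C5, C6 and C4 bear one hydrogen each, and C2 and C3 are methylene ends with two hydrogens each.

As drawn, from left to right, this step is a 6 pi electrocyclic ring closure.

The reactant `[CH2:2]=[CH:4]/[CH:6]=[CH:5]\[C:8](=[CH2:3])c1cccnc1` is an open chain of six carbons, in the order C3, C8, C5, C6, C4, C2, and the pyridine ring is its one substituent. Three double bonds lie along that chain: C8-C3, C6-C5 and C2-C4. Two single bonds link them: C5-C8 and C4-C6. The double bond C6-C5 is drawn cis, with C8 and C4 on the same side of it. C8 carries C3 and C4 carries C2, so the two methylene ends belong to the two arms of that cis unit.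

Now the changes, bond by bond. The two chain ends join: C2-C3 forms, and this is the one new bond between atoms that are apart in the reactant. C8-C3 drops to a single bond. C2-C4 drops to a single bond. C6-C5 drops to a single bond. C4-C6 rises to a double bond. C5-C8 rises to a double bond. No bond breaks and no hydrogen changes its carbon. The pyridine ring keeps all its bonds, and so does its link to C8.

The product `[CH:6]1=[CH:4][CH2:2][CH2:3][C:8](c2cccnc2)=[CH:5]1` holds a new six-membered carbon ring with two double bonds in it. C2 and C3 are now methylene neighbours, C4, C5 and C6 each still bear their one hydrogen, and C8 bears the pyridine ring as a substituent on a double bond.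

Counted from the reactant at its lowest located minimum; in this class one molecule passes through the saddle point; all at B3LYP-D3(BJ)/def2-SVP, geometries and harmonic frequencies too, as an ideal gas at 298.15 K and 1 atm. A Gibbs free energy of activation adds to the electronic barrier the changes in zero-point energy, thermal enthalpy and, times minus the temperature, entropy. A correction of +0.9 kcal/mol leads from 23.9 kcal/mol in electronic energy to 24.8 kcal/mol in free energy. By itself the entropy term is +1.7 kcal/mol: on one molecule's way to the saddle point, translation and nearly all rotation stay as they were. 173 reactions counted for the class: a median correction of +0.8 kcal/mol, four in five between 0.0 kcal/mol and +1.3 kcal/mol; here it lies inside that range. What to try on a further reaction of the class: add 0.8 kcal/mol, allow a margin of 0.8 kcal/mol; at least four cases in five stayed inside that. Here: 24.7 kcal/mol by the sum, 24.8 kcal/mol by the calculation: 0.1 kcal/mol apart, inside the margin.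

How often such an estimate holds was counted on some computed cases of the class; for further cases it may hold less often.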